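The bonds to be made and broken are read from the reaction as drawn: `CC[N+:8]([CH-:1][CH:4]=[CH2:9])=[CH2:3]>>CC[N:8]1[CH:1]=[CH:4][CH2:9][CH2:3]1`. The step drawn here, read from left to right, is a 1,5-electrocyclisation of a C-vinyl azomethine ylide.

The reactant is an open chain: N8 carries the formal positive charge, an ethyl group and a double bond to C3, while its neighbour C1 carries the formal negative charge, one hydrogen and a vinyl group made of C4 and C9. The product is a neutral five-membered ring of N8, C1, C4, C9 and C3, a cyclic enamine. C3-C9 is the new bond, and it joins the two ends of the open chain. C3 and C9 are both methylene carbons, with two hydrogens each and no further substituent. No bond is gone outright: N8-C3 drops to a single bond, C4-C9 drops to a single bond, and C1-C4 rises to a double bond.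

Electronic energies in the gas phase are used throughout; only the level of the energy changes: the geometries are those of B3LYP-D3(BJ)/def2-SVP; each reaction energy is taken between the reactant and the product, each at its lowest located minimum. This step's reaction energy is -35.8 kcal/mol at B3LYP-D3(BJ)/def2-SVP and -33.2 kcal/mol at B3LYP-D3(BJ)/def2-TZVP; that is a shift of +2.6 kcal/mol. Over 124 counted steps of this class, the median shift is +2.9 kcal/mol, with eight of ten between +2.3 kcal/mol and +3.9 kcal/mol; among those counted, this step lies inside that span. On a further step of the class, its reaction energy at B3LYP-D3(BJ)/def2-SVP plus 2.9 kcal/mol stands for the one at B3LYP-D3(BJ)/def2-TZVP, allowing 1.0 kcal/mol (how far the span above reaches from its median); such a margin covers the move from one level to the other and says nothing of the error left at the second. For this step the rule yields -35.8 kcal/mol plus 2.9 kcal/mol, that is -32.9 kcal/mol; the calculation at B3LYP-D3(BJ)/def2-TZVP has -33.2 kcal/mol; the difference, 0.3 kcal/mol, is inside the margin.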